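`CCCC(CCC)[S@@H+:5][SiH2-:3]`

Two atoms stand at the centre of this molecule. S5 carries a hydrogen, H5, and a secondary carbon bearing two propyl chains, and it is joined to Si3, which holds two hydrogens of its own. As drawn, S5 has a formal positive charge and Si3 a formal negative one. The reaction as drawn is `CCCC(CCC)[S@@H+:5][SiH2-:3]>>CCCC(CCC)[S:5][SiH3:3]`.

On the right, both formal charges are gone and the former H5 stands on Si3. One bond forms, Si3-H5, and one breaks, S5-H5. Si3 now holds three hydrogens, and S5 has two neighbours, the alkyl carbon and Si3. The step drawn here, read from left to right, is a shift of a hydrogen from sulfur to silicon in the Lewis adduct of a silylene with a single thiol molecule, the second half of the insertion into the S-H bond, computed in the gas phase.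

Where were the structures of this shift found? The saddle point and the minima on both sides were optimised at B3LYP-D3(BJ)/def2-SVP, in the gas phase. Every other level here is a single point on those structures.

That leaves three open questions. What does each other level do to the barrier? How high is the barrier for the passage of H5 from S5 to Si3 at each level? What energy separates the two ends of the step? For the energies, what follows is electronic energy at B3LYP-D3(BJ)/def2-SVP in the gas phase, with each barrier counted from the reactant at its lowest located minimum, wherever nothing else is named.

Take the dispersion term first, with the basis set left as it is. At B3LYP-D3(BJ)/def2-SVP, in electronic energy, the D3(BJ) dispersion term moves the barrier, counted from the reactant at its lowest located minimum, by 0.0 kcal/mol: the two values count as about the same.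

Next comes the change of basis set, with the dispersion term kept. Going from B3LYP-D3(BJ)/def2-SVP to B3LYP-D3(BJ)/def2-TZVP//B3LYP-D3(BJ)/def2-SVP, in electronic energy in the gas phase, raises the barrier, counted from the reactant at its lowest located minimum, by 1.2 kcal/mol.

Now the barriers themselves, in the same order of levels. Keeping the structures of the saddle point and of the minima on both sides as B3LYP-D3(BJ)/def2-SVP gave them, the barrier in electronic energy above the reactant at its lowest located minimum in the gas phase is 15.7 kcal/mol at B3LYP-D3(BJ)/def2-SVP, 15.7 kcal/mol at B3LYP/def2-SVP and 16.9 kcal/mol at B3LYP-D3(BJ)/def2-TZVP.

The last question concerns the two minima, the charged adduct on the left and the neutral molecule on the right. The calculation puts the step at a -43.2 kcal/mol reaction energy between the reactant and the product, each at its lowest located minimum, in electronic energy at B3LYP-D3(BJ)/def2-SVP in the gas phase. With the dispersion term taken away, the same pair of structures has a -43.3 kcal/mol reaction energy between the reactant and the product, each at its lowest located minimum, in electronic energy at B3LYP/def2-SVP//B3LYP-D3(BJ)/def2-SVP in the gas phase. The single point with the other basis set yields a -43.2 kcal/mol reaction energy between the reactant and the product, each at its lowest located minimum, in electronic energy at B3LYP-D3(BJ)/def2-TZVP//B3LYP-D3(BJ)/def2-SVP in the gas phase.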